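Look first at what hangs on the reacting atoms. In `Cl/[CH:2]=[CH:5]/[CH:4]=[O:6]` a chlorine sits on C2, and C4 at the far end of the chain carries the aldehyde oxygen O6. In `CO[CH:3]=[CH2:7]` a methoxy group sits on C3, and C7 is a plain methylene end. Here is the whole change as drawn: `Cl/[CH:2]=[CH:5]/[CH:4]=[O:6].CO[CH:3]=[CH2:7]>>CO[C@H:3]1[O:6][CH:4]=[CH:5][C@H:2](Cl)[CH2:7]1`.

Read it bond by bond. C2-C7 forms and O6-C3 forms, so a six-membered ring closes with O6 inside it. C4-O6 drops to a single bond, C7-C3 drops to a single bond, C2-C5 drops to a single bond, and C5-C4 rises to a double bond. The chlorine stays on C2 and the methoxy group stays on C3. As drawn, from left to right, this step is a hetero-Diels-Alder reaction of a heterodiene with an alkene.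

What might you forecast from the structures alone? The forecaster reasoned that the partners would have to lose their planar conjugation and give up a carbonyl pi bond. It argued that the inverted polarity should help, with no acid or solvent to help further. For the end of the path, the forecaster pictured two pi bonds traded for two sigma bonds. It expected the strong new carbon-oxygen single bond to make the step clearly exothermic. It thought the strong carbonyl pi bond given up would hold that gain back.

How high is the climb, then? The setting, unless another is named: electronic energy, ωB97M-V/def2-TZVP//B3LYP-D3(BJ)/def2-SVP, the gas phase, with a barrier measured from the separated molecules. The calculation gives an 18.4 kcal/mol barrier at ωB97M-V/def2-TZVP//B3LYP-D3(BJ)/def2-SVP in the gas phase, in electronic energy, above the separated molecules. The blind forecast of 21.0 kcal/mol for the barrier in electronic energy above the separated molecules at ωB97M-V/def2-TZVP//B3LYP-D3(BJ)/def2-SVP in the gas phase lies 2.6 kcal/mol over the calculated value.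

Is that the barrier? It is one of several correct numbers for one saddle point, and each kind of energy has its own. Add zero-point energy and you arrive at a 20.0 kcal/mol barrier at ωB97M-V/def2-TZVP//B3LYP-D3(BJ)/def2-SVP in the gas phase, in electronic energy with zero-point energy, above the separated molecules. Enthalpy brings a 19.3 kcal/mol barrier at ωB97M-V/def2-TZVP//B3LYP-D3(BJ)/def2-SVP in the gas phase, in enthalpy, above the separated molecules. With free energy the saddle point stands at a 32.7 kcal/mol barrier at ωB97M-V/def2-TZVP//B3LYP-D3(BJ)/def2-SVP in the gas phase, in free energy (harmonic, 1 atm), above the separated molecules. Treating the low modes gives a 33.0 kcal/mol barrier at ωB97M-V/def2-TZVP//B3LYP-D3(BJ)/def2-SVP in the gas phase, in free energy (low modes after Grimme, 1 atm), above the separated molecules. A standard state is the reference at which a free energy is quoted: a fixed pressure for a gas, a fixed molar concentration for dissolved molecules. Switch to the molar reference and you read a 30.8 kcal/mol barrier at ωB97M-V/def2-TZVP//B3LYP-D3(BJ)/def2-SVP in the gas phase, in free energy (harmonic, 1 M), above the separated molecules. With the low modes treated as well, the figure is a 31.1 kcal/mol barrier at ωB97M-V/def2-TZVP//B3LYP-D3(BJ)/def2-SVP in the gas phase, in free energy (low modes after Grimme, 1 M), above the separated molecules.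

Now, from where do you count? Begin at the complex and the calculation has a 20.6 kcal/mol barrier at ωB97M-V/def2-TZVP//B3LYP-D3(BJ)/def2-SVP in the gas phase, in electronic energy, above the complex of the two partners. Counted from the complex of the two partners the barrier in electronic energy at B3LYP-D3(BJ)/def2-SVP in the gas phase is 5.5 kcal/mol higher than counted from the separated molecules. The depth of the complex is no sharp number here: in a double-zeta basis close partners borrow each other's basis functions, and that lowers both the complex and the transition state by a few kcal/mol against the separated molecules.

Where does the step lead? The path ends with a reaction energy of -33.9 kcal/mol at ωB97M-V/def2-TZVP//B3LYP-D3(BJ)/def2-SVP in the gas phase, in electronic energy, between the minima at the two ends of the path. The same two minima give a reaction energy of -29.9 kcal/mol at B3LYP-D3(BJ)/def2-SVP in the gas phase, in electronic energy, between the minima at the two ends of the path. The separated sides show a reaction energy of -36.1 kcal/mol at ωB97M-V/def2-TZVP//B3LYP-D3(BJ)/def2-SVP in the gas phase, in electronic energy, between the separate, relaxed molecules of the two sides. The blind forecast of -27.0 kcal/mol for the reaction energy in electronic energy between the separate, relaxed molecules of the two sides at ωB97M-V/def2-TZVP//B3LYP-D3(BJ)/def2-SVP in the gas phase lies 9.1 kcal/mol over the calculated value.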